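How high is the barrier of this step, and how does the number change with its starting point and its level of theory?

In `[CH2:6]=[N+:8](C)[N-:4]C(=O)C(F)(F)F`, N8 carries a methyl group and the formal positive charge, and it is double-bonded to the methylene carbon C6. N8 is also joined to N4, which carries the formal negative charge and the trifluoroacetyl group. In `[CH:3]#[C:7]c1ccc(Cl)cc1`, C3 is the terminal alkyne carbon with its hydrogen, and C7 carries the chlorophenyl ring. The reaction as drawn is `C[N+:8](=[CH2:6])[N-:4]C(=O)C(F)(F)F.Clc1ccc([C:7]#[CH:3])cc1>>C[N:8]1[CH2:6][C:7](c2ccc(Cl)cc2)=[CH:3][N:4]1C(=O)C(F)(F)F`. As drawn, from left to right, this step is a 1,3-dipolar cycloaddition of an azomethine imine to an alkyne. The new bonds are C6-C7 and N4-C3, and C6-N8 drops to a single bond. C7-C3 is drawn triple in the alkyne and double in the product. The product holds a five-membered ring.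

The forecaster reasoned that the trifluoroacetyl group on N4 would delocalize the nitrogen lone pair and make the dipole a poorer electron donor, which would raise the barrier. The chloro group should help only slightly, and the terminal alkyne should be easy to approach. For the reaction energy, the forecaster expected two strong new bonds to replace a weaker alkyne pi bond and the delocalized pi system of the dipole. Conjugation of the new double bond with N4 and the aryl ring should stabilise the product, and the loss of charge separation should add to that. Losing the amide-type conjugation of the anionic nitrogen should temper the gain slightly.

The setting, unless another is named: electronic energy, ωB97M-V/def2-TZVP//B3LYP-D3(BJ)/def2-SVP, the gas phase, with a barrier measured from the separated molecules. The calculation arrives at a 13.2 kcal/mol barrier in electronic energy above the separated molecules at ωB97M-V/def2-TZVP//B3LYP-D3(BJ)/def2-SVP in the gas phase. The blind forecast of 16.0 kcal/mol for the barrier in electronic energy above the separated molecules at ωB97M-V/def2-TZVP//B3LYP-D3(BJ)/def2-SVP in the gas phase was 2.8 kcal/mol too high.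

A second starting point lies on the path itself, where the calculation has a 15.4 kcal/mol barrier in electronic energy above the complex of the two partners at ωB97M-V/def2-TZVP//B3LYP-D3(BJ)/def2-SVP in the gas phase. The distance between the two starting points can be stated as well: counted from the complex of the two partners the barrier in electronic energy at B3LYP-D3(BJ)/def2-SVP in the gas phase is 4.6 kcal/mol higher than counted from the separated molecules. Keep basis-set superposition in mind: with a double-zeta basis, partners that sit close use each other's basis functions, so the complex and the saddle point both come out a few kcal/mol too low relative to the separated molecules.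

Next comes the level of theory, with the geometries held fixed. On the geometries optimised at B3LYP-D3(BJ)/def2-SVP, the saddle point's and those of the minima on both sides, the barrier in electronic energy above the separated molecules in the gas phase comes to 7.7 kcal/mol at B3LYP-D3(BJ)/def2-SVP, 6.9 kcal/mol at B3LYP-D3(BJ)/6-31G(d), 10.6 kcal/mol at ωB97X-D/def2-SVP and 13.2 kcal/mol at ωB97M-V/def2-TZVP. Two shifts can be set against the level of the geometries. Going from B3LYP-D3(BJ)/def2-SVP to B3LYP-D3(BJ)/6-31G(d)//B3LYP-D3(BJ)/def2-SVP, in electronic energy in the gas phase, moves the barrier, counted from the separated molecules, by 0.8 kcal/mol: the two values count as about the same. Going from B3LYP-D3(BJ)/def2-SVP to ωB97X-D/def2-SVP//B3LYP-D3(BJ)/def2-SVP, in electronic energy in the gas phase, raises the barrier, counted from the separated molecules, by 2.9 kcal/mol.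

Now to where the step leads. The step shows a reaction energy that comes to -56.3 kcal/mol in electronic energy between the minima at the two ends of the path at ωB97M-V/def2-TZVP//B3LYP-D3(BJ)/def2-SVP in the gas phase. The path has a reaction energy that comes to -57.1 kcal/mol in electronic energy between the minima at the two ends of the path at B3LYP-D3(BJ)/def2-SVP in the gas phase. The calculation reaches a reaction energy that comes to -58.4 kcal/mol in electronic energy between the separate, relaxed molecules of the two sides at ωB97M-V/def2-TZVP//B3LYP-D3(BJ)/def2-SVP in the gas phase. The blind forecast of -52.0 kcal/mol for the reaction energy in electronic energy between the separate, relaxed molecules of the two sides at ωB97M-V/def2-TZVP//B3LYP-D3(BJ)/def2-SVP in the gas phase was 6.4 kcal/mol too high.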